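`C[C:4](C)=[S+:3][O-:1].O=C/[CH:8]=[CH:2]/c1ccco1`

Two methyl groups sit on C4, a formyl group sits on C8, and a furan ring, joined through a carbon next to its ring oxygen, sits on C2, as you can read from the reaction: `C[C:4](C)=[S+:3][O-:1].O=C/[CH:8]=[CH:2]/c1ccco1>>C[C:4]1(C)[S:3][O:1][C@H:2](c2ccco2)[C@H:8]1C=O`. The step drawn here, read from left to right, is a 1,3-dipolar cycloaddition of a sulfine (a thiocarbonyl oxide) to an alkene. What are you looking at on the left? One molecule is the sulfine: C4 carries a double bond to S3, S3 has a formal positive charge, and S3 is singly bonded to O1, which has a formal negative charge. The other molecule is an alkene with a trans double bond between C8 and C2, and each of those two carbons also holds one hydrogen. And on the right? You find one neutral molecule, with a five-membered ring running C4, S3, O1, C2, C8 and back to C4. Which bonds are new? Two bonds form: C4-C8 is a new bond, and O1-C2 is a new bond. Which are gone? No link between two atoms is lost outright in the drawing. C4-S3 drops to a single bond, C8-C2 drops to a single bond, and the two formal charges are gone. C2 and C8 are drawn as stereocentres in the product, each with its configuration specified. Reaction energies are differences between the separate, relaxed molecules of the two sides; the geometries come from B3LYP-D3(BJ)/def2-SVP and stay the same at both levels; the energies are electronic, in the gas phase. From B3LYP-D3(BJ)/def2-SVP to B3LYP-D3(BJ)/def2-TZVP this step's reaction energy goes from -26.2 kcal/mol to -7.8 kcal/mol; the shift is +18.4 kcal/mol. Over 512 counted steps of this class, the median shift is +18.3 kcal/mol and eight of ten fall between +17.3 kcal/mol and +19.8 kcal/mol; this step, one of those counted, lies inside that span. With a further step of this class in hand, the class's rule gives that step's reaction energy at B3LYP-D3(BJ)/def2-TZVP as the one at B3LYP-D3(BJ)/def2-SVP plus 18.3 kcal/mol, give or take 1.5 kcal/mol (how far that span reaches from its median); the margin is on the shift between the two levels alone, not on how accurate either level is. On this step: -26.2 kcal/mol plus 18.3 kcal/mol gives -7.9 kcal/mol, where B3LYP-D3(BJ)/def2-TZVP gives -7.8 kcal/mol; the two values lie 0.1 kcal/mol apart, inside the margin. With the geometries unchanged, a better level, ωB97M-V/def2-TZVP, gives this step a reaction energy of -22.3 kcal/mol.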